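Start with what sits on the reacting atoms of `CC(C)O[C:9]1=[CH:2][C@H:5]2O[C@@H:1]1[CH:3]=[CH:6]2`. C9 carries the isopropoxy group through its oxygen and is double-bonded to C2, which bears a single hydrogen. C1 and C5 are the bridgeheads: each holds one hydrogen, and one oxygen links the two. Two two-carbon bridges run between them as well. One is C9-C2, with the isopropoxy group on it, and the other is C3-C6, which bears hydrogens alone. The six carbons form a ring, with the oxygen spanning C1 and C5.

What can come apart here? You have a fork, because either bridge can leave as an alkyne while the rest stays behind as a furan ring. On path 2, C5-C2 and C1-C9 break. The bridge with the isopropoxy group departs as `[CH:2]#[C:9]OC(C)C`, and `[cH:3]1[cH:6][cH:5]o[cH:1]1` remains. On path 1, C5-C6 and C1-C3 break. The bare bridge departs as `C#C`, and `CC(C)O[c:9]1[cH:2][cH:5]o[cH:1]1` remains, with the isopropoxy group still on C9.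

Which path would you pick from the drawing alone? The forecaster reasoned from where the alkoxy group ends up. The forecaster reasoned that an oxygen on a carbon joining an aromatic ring would stabilise that ring through its lone pair. It argued that an alkoxy group on a carbon turning linear would gain little from the alkyne. The forecaster thought that this alkyne would be a high-energy product and that the penalty would carry into the barrier of path 2. The forecaster also argued that the reverse of path 2 would join two electron-rich partners in a mismatched pairing. The forecaster expected that path 1 would have the lower barrier and guessed the size of the gap.

Energies are given in electronic energy at ωB97M-V/def2-TZVP//B3LYP-D3(BJ)/def2-SVP in the gas phase, unless something else is named, and a barrier is counted from the reactant at its lowest located minimum. The blind forecast that path 1 would have the lower barrier holds: the barrier in electronic energy above the reactant at its lowest located minimum at ωB97M-V/def2-TZVP//B3LYP-D3(BJ)/def2-SVP in the gas phase on path 2, 48.6 kcal/mol, is higher than that on path 1, 44.0 kcal/mol. As for the size of the gap, the blind forecast of 6.0 kcal/mol for the gap by which path 1 would lie below the other, both barriers taken in electronic energy above the reactant at its lowest located minimum at ωB97M-V/def2-TZVP//B3LYP-D3(BJ)/def2-SVP in the gas phase, came out 1.4 kcal/mol too large, which counts as a hit.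

Now follow each path to its saddle point, and keep one convention in mind. Bond orders are Wiberg bond orders in the IAO basis and charges are IAO charges, at B3LYP-D3(BJ)/def2-SVP. Take path 2: C5-C2 at the transition state of path 2, 2.24 Å, is longer than C1-C9, 2.09 Å. Now the acetylene side: C1-C3 at the transition state of path 1, 2.15 Å, is shorter than C5-C6, 2.21 Å. In terms of progress, C5-C6 and C1-C3 are about equally far along at the transition state of path 1.

Where does that leave the fork? The barrier in electronic energy above the reactant at its lowest located minimum at ωB97M-V/def2-TZVP//B3LYP-D3(BJ)/def2-SVP in the gas phase of path 1 lies 4.6 kcal/mol below that of path 2, and path 1 is favoured over path 2, of the paths computed.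

What sets the two saddle points apart? Ask about their position on the path, then about charge. The transition state is late in both paths. Begin the charges at the bridgeheads, which both paths share. The charge on C5 at the transition state of path 2, 0.06 e, and that at the transition state of path 1, 0.06 e, are about the same. Turn to the other bridgehead: the charge on C1 at the transition state of path 1, 0.02 e, is more negative than that at the transition state of path 2, 0.05 e. Now take the carbons of each departing bridge. Path 2 has 0.13 e on C9 at the transition state of path 2 and -0.36 e on C2. Path 1 has -0.22 e on C3 at the transition state of path 1 and -0.24 e on C6.

Each path ends in two separate molecules, and you can ask what that end point costs. The reaction energy in electronic energy between the separate, relaxed molecules of the two sides at ωB97M-V/def2-TZVP//B3LYP-D3(BJ)/def2-SVP in the gas phase on path 2, 22.0 kcal/mol, is higher than that on path 1, 20.4 kcal/mol.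

Finally, what of the level used for the geometries? The barrier in electronic energy above the reactant at its lowest located minimum at B3LYP-D3(BJ)/def2-SVP in the gas phase on path 1, 38.8 kcal/mol, is lower than that on path 2, 42.6 kcal/mol.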